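Let us start with the bonds that have to be made and broken, and you can read them straight off the reaction: `CC[N:3]([SiH3:4])[C:2](C)=[O:7]>>CC/[N:3]=[C:2](\C)[O:7][SiH3:4]`. Which bonds are they? Si4-O7 forms, and Si4-N3 breaks.

Now, what is each molecule? On the left you have an amide. C2 carries a double bond to O7, a single bond to N3 and a methyl group. N3 carries an ethyl group and the silyl group, whose centre is Si4. On the right you have the same atoms, joined differently: N3 and C2 share a double bond, O7 is bonded to C2 by a single bond, and Si4 is bonded to O7. As drawn, from left to right, this step is a 1,3-shift of a silyl group from nitrogen to oxygen.

Follow the atoms through the step with me. What does Si4 carry? Three hydrogens, and these stay on it from one end to the other. Its fourth bond is the one that changes partner: on the left it goes to N3, on the right to O7. Are N3 and O7 bonded to each other? On neither side. C2 stands between them, and the chain N3, C2, O7 is the stretch of atoms that the silyl group travels along, from one end of it to the other.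

What happens inside that chain? N3-C2 rises to a double bond. C2-O7 drops to a single bond. Count the neighbours and you can check this for yourself. On the left N3 has three: the ethyl carbon, C2 and Si4. On the right it has two: the ethyl carbon and C2. O7 goes the other way, with C2 as its one neighbour on the left, and C2 and Si4 as its two neighbours on the right. C2 keeps its three neighbours throughout: N3, O7 and the methyl carbon.

And what else stands at the reacting atoms? The ethyl group remains on N3 and the methyl group remains on C2, and as drawn neither group has a bond that changes. Neither structure bears a formal charge.

Counted from the minimum at the reactant end of the path, the energies are electronic, at B3LYP-D3(BJ)/def2-SVP in the gas phase; how far a bond has come is measured by the share made of its change in Wiberg bond order from end to end of the path. The step has a barrier of 13.6 kcal/mol and a reaction energy of +5.7 kcal/mol. At the saddle point Si4-O7 measures 1.92 Å (bond order 0.46) and Si4-N3 measures 2.02 Å (bond order 0.47). The 162 steps of its class, computed alike, have a median of 52% for how far the two forming and breaking bonds have come at the saddle point, and eight of ten lie between 48% and 54%; here it is 53% on the mean: this step lies at the upper edge of that span, within a point of its end. These steps split at their median reaction energy, +4.6 kcal/mol: the less uphill half has its saddle points at a median of 50%, the other half at 53%: 3 points apart, the less uphill half the less far along, but step by step the tie is weak (a correlation of +0.47 between reaction energy and progress; under +0.50): in this class the two halves do not part clearly; this step is of the more uphill half. Its class beside two others computed alike, in the order of their median reaction energies; each gives that median and the median of how far the bonds have come at the saddle points: a 1,5-electrocyclisation of a C-vinyl azomethine ylide, 104 steps: -41.0 kcal/mol, 31%; a 1,3-dipolar cycloaddition of an azimine to an alkene, 227 steps: -29.2 kcal/mol, 38%; this step's class, 162 steps: +4.6 kcal/mol, 52%. Eight of ten or more of the steps of this step's class keep within 4 points of its median; allow for as much on a next step of the class.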